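The bonds first, in this step from a ketone and a ruthenium hydride complex to an alcohol and a ruthenium amido complex: `Cc1noc(C)c1CSC[C:6](c1c(C)[nH]c2ccccc12)=[O:1].[RuH:3]<-1<-2<-3<-4<-56(<-[NH2:5]CC[N]6S(=O)(c6ccc(C)cc6)=O)<-[cH]6[c]5(C)[cH]1[c]4([cH]2[c]63C)C>>Cc1noc(C)c1CSC[C@H:6](c1c(C)[nH]c2ccccc12)[OH:1].[Ru:3]<-1<-2<-3<-4<-56(<-[c]7(C)[cH]1[c]2(C)[cH]5[c]3(C)[cH]74)[NH:5]CC[N]6S(c1ccc(cc1)C)(=O)=O`. In the drawing C6-H3 and O1-H5 form, and Ru3-H3 and N5-H5 break. The step is the reduction of a carbonyl group by a ruthenium hydride and the amine bound beside it. At the start Ru3 holds mesitylene and a tosylated ethylenediamine. Ru3 also holds H3 and N5, and H5 sits on N5. C6 carries O1, a fused aromatic ring with a ring nitrogen, and a side chain with a sulfur in it that ends in a methylated aromatic ring of nitrogen and oxygen. OrbMol v2 (a neural network potential) produced both geometries and energies. The two molecules form one complex at the start and at the end. The aromatic ring on C6 faces the ring ligand of Ru3, and the opposite arrangement was not computed.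

The forecaster saw the drawing, the kind of step, the method and a note on the starting form, and no number. The forecaster pictured H3 and H5 moving to the carbonyl in a single concerted but uneven step, through a ring of atoms taking in Ru3, N5, O1 and C6, with the hydride leading and O1 pulling H5 off N5 as charge built on it. It took the start for a complex already held by contact between N5-H5 and O1, and reasoned that bringing the partners together added little to the barrier. It judged the carbonyl a poor acceptor, the electron-rich fused ring pushing density into C6 and lending it amide-like character, and expected the loss of that conjugation to lift the barrier above that of a simple aryl ketone. It weighed lesser terms too: the methyl on that ring added crowding, the methylene bearing sulfur gave C6 a mild boost by withdrawing electrons, and the sulfonyl group on the other nitrogen made N5-H5 more acidic. It also counted a stabilising contact between the aromatic ring and the mesitylene, partly offset by the mesitylene methyl groups. For the product, an amido complex paired with an alcohol, it reasoned that the lost conjugation went unpaid, with only the nitrogen's donation to ruthenium and any retained hydrogen bond to the amido nitrogen helping, and it expected a fairly uphill step. From that uphill step the forecaster inferred a somewhat late saddle point.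

Now the calculation. OrbMol v2 approximates ωB97M-V/def2-TZVPD; a small network trained at this level on similar steps corrected its electronic energies. Zero-point energy is left out of the electronic energies, while a hydrogen moves in this step. The measure is gas-phase electronic energy, from the starting form. The path from ketone to alcohol climbs to a saddle point 21.3 kcal/mol above the start. The start is one located arrangement of the partners, in one conformer, which need not be the lowest. The step ends 10.9 kcal/mol above its start. The forecast of 13.0 kcal/mol for the barrier proved 8.3 kcal/mol too low. The guess for end minus start, 6.0 kcal/mol, ended up 4.9 kcal/mol too low.

How far has each hydrogen travelled at the top of the climb? The hydride still bridges metal and carbon at the transition state, nearer to carbon, while the proton is on the move. For the hydride, C6-H3 is 1.24 Å in the transition structure, and at the saddle point Ru3-H3 reads 1.96 Å. On C6-H3 at the saddle the forecaster said 1.50 Å, which is 0.26 Å too long. On Ru3-H3 at the saddle the forecaster said 1.74 Å, which is 0.22 Å too short. For the proton, N5-H5 is 1.17 Å at the saddle, and O1-H5 is 1.33 Å in the transition structure. The frame around them reads as follows: at the transition state O1-C6 measures 1.33 Å, and at the saddle point Ru3-N5 is 2.08 Å. The angle Ru3-H3-C6 is 150° at the saddle point, and at the saddle point the angle N5-H5-O1 comes to 169°.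

A last word for your file. No bond lengths are given for the start and the end, as too few were checked. The path runs through to the alcohol, and it is less sure that no ion pair, with the hydride alone moved, lies on the way behind a saddle point of its own.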